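`Fc1c(F)c(F)c([C:4]#[N+:8][S-:5])c(F)c1F.C[C:9]#[C:7]Br>>C[c:9]1[s:5][n:8][c:4](-c2c(F)c(F)c(F)c(F)c2F)[c:7]1Br`

`Fc1c(F)c(F)c([C:4]#[N+:8][S-:5])c(F)c1F.C[C:9]#[C:7]CO>>C[c:9]1[s:5][n:8][c:4](-c2c(F)c(F)c(F)c(F)c2F)[c:7]1CO`

The two reactions drawn here belong to one class: read from left to right, each is a 1,3-dipolar cycloaddition of a nitrile sulfide to an alkyne.

One thing changes between these two drawings: the bromo member has a bromine atom on C7 of the alkyne, and the hydroxymethyl member has a hydroxymethyl group there, a methylene carbon carrying a hydroxyl. The nitrile sulfide is the same in both. It has a benzene ring with five fluorines, joined at its sixth carbon to C4. C4 is triple-bonded to N8, which carries the positive formal charge, and N8 is bonded to S5, which carries the negative one. The partner in each member is an internal alkyne, with C7 triple-bonded to C9 and a methyl group on C9.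

In both reactions two bonds form: C4-C7 joins the nitrile carbon to one alkyne carbon, and S5-C9 joins the sulfur to the other. No bond is drawn as breaking. C4-N8 and C7-C9 stay in place as bonds of the new ring, and neither is drawn as a triple bond there.

The changed group sits directly on a reacting atom: C7 is the alkyne carbon that takes on the new bond to C4.

Each product is an isothiazole, a five-membered ring of one sulfur, one nitrogen and three carbons. Going round it, the order is sulfur, nitrogen, the carbon with the pentafluorophenyl ring, the carbon with the changed group, and the carbon with the methyl group.

The barriers are told in electronic energy, in the gas phase; the energies at both levels rest on the geometries optimised at B3LYP-D3(BJ)/def2-SVP; the two barriers have one kind of zero: the separated molecules; which barrier is the lower is said only for gaps over 1.0 kcal/mol.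

For the bromo member the barrier at B3LYP-D3(BJ)/def2-SVP is 7.6 kcal/mol, for the hydroxymethyl member it is 5.0 kcal/mol: the hydroxymethyl member has the lower one, by 2.6 kcal/mol.

At ωB97M-V/def2-TZVP, the bromo member has a barrier of 10.7 kcal/mol and the hydroxymethyl member one of 9.2 kcal/mol; between the two lies a gap of 1.5 kcal/mol, the hydroxymethyl member being the lower.

From B3LYP-D3(BJ)/def2-SVP to ωB97M-V/def2-TZVP the bromo member's barrier moves by +3.1 kcal/mol and the hydroxymethyl member's by +4.2 kcal/mol; the hydroxymethyl member's barrier less the bromo member's makes a gap of -2.6 kcal/mol before the change and of -1.5 kcal/mol after, a move of 1.1 kcal/mol.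

Across 312 counted pairs of 247 reactions in this class, by size, the median move is 3.8 kcal/mol for a barrier and 0.3 kcal/mol for a gap, and eight gaps of ten move by 0.7 kcal/mol or less; 99 of the pairs have a gap that is called at B3LYP-D3(BJ)/def2-SVP: at ωB97M-V/def2-TZVP the order is kept in 84 of these, turned round in none and too close to call in 15; this pair is one of those counted.

Should a further pair of this class come up, the estimate of the gap at ωB97M-V/def2-TZVP is the gap at B3LYP-D3(BJ)/def2-SVP, to within 0.7 kcal/mol in eight cases of ten; a single barrier is another matter: its median move, 3.8 kcal/mol, is at least twice the gap's, 0.3 kcal/mol; these numbers are on the change of level alone, not on how true either level is.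

The gap of this pair moves by 1.1 kcal/mol, which lies beyond the 0.7 kcal/mol of eight in ten; the pair's order holds: the hydroxymethyl member has the lower barrier at B3LYP-D3(BJ)/def2-SVP and at ωB97M-V/def2-TZVP.

How often such an estimate holds was counted on some computed cases of the class; for further cases it may hold less often.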